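`O=[C:1]1[O:11][C@@H:7]2[CH:2]=[CH:8][C@@:6]1(C(F)(F)F)[C:10](C(F)(F)F)=[CH:4]2>>O=[C:1]=[O:11].FC(F)(F)[c:6]1[cH:8][cH:2][cH:7][cH:4][c:10]1C(F)(F)F`

`O=[C:1]1[O:11][C@H:7]2[CH:2]=[CH:8][C@:6]1(C(F)(F)F)[C:10](c1ccco1)=[CH:4]2>>O=[C:1]=[O:11].FC(F)(F)[c:6]1[cH:8][cH:2][cH:7][cH:4][c:10]1-c1ccco1`

The two reactions drawn here belong to one class: read from left to right, each is a retro-Diels-Alder loss of carbon dioxide from the bicyclic adduct of a 2-pyrone and an alkyne.

What stays the same in the trifluoromethyl member and the 2-furyl member is the cage and the way it comes apart. Each starting molecule is a bicyclic lactone with two bridgehead carbons, C6 and C7. Three bridges join them. One runs through the carbonyl carbon C1 and the ring oxygen O11, with C1 bonded to C6 and O11 bonded to C7. The other two run through C2 and C8 and through C4 and C10, and each of these pairs is drawn with a double bond. C7 carries a hydrogen, and C6 carries a trifluoromethyl group in both members.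

Two bonds break, C6-C1 and C7-O11, and the drawing shows no bond forming between atoms that were apart. C1 and O11 leave with the carbonyl oxygen as carbon dioxide, and O11-C1 rises to a double bond. The six carbons C6, C8, C2, C7, C4 and C10 remain as a ring and are drawn in the product as a benzene ring, with C6-C8, C6-C10, C2-C7 and C7-C4 gaining double-bond character.

The one group that changes stands on C10: a trifluoromethyl group in the trifluoromethyl member, a 2-furyl group in the 2-furyl member. C10 is an end of neither breaking bond. It is bonded directly to C6, an end of C6-C1, which places the group next to a reacting atom. Each member gives carbon dioxide and a benzene with its two groups on the neighbouring ring carbons C6 and C10.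

Gaps of 1.0 kcal/mol or less are left uncalled; either member's barrier starts from the reactant at its lowest located minimum; the numbers compared are electronic energies in the gas phase; the energies at both levels rest on the geometries optimised at B3LYP-D3(BJ)/def2-SVP.

The barriers at B3LYP-D3(BJ)/def2-SVP are 15.0 kcal/mol for the trifluoromethyl member and 13.5 kcal/mol for the 2-furyl member; between the two lies a gap of 1.5 kcal/mol, the 2-furyl member being the lower.

The trifluoromethyl member's barrier stands at 13.5 kcal/mol and the 2-furyl member's at 11.9 kcal/mol at B3LYP-D3(BJ)/def2-TZVP, a gap of 1.6 kcal/mol with the 2-furyl member as the lower.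

The trifluoromethyl member's barrier moves by -1.5 kcal/mol from B3LYP-D3(BJ)/def2-SVP to B3LYP-D3(BJ)/def2-TZVP, the 2-furyl member's by -1.6 kcal/mol; the gap between the two, counted as the 2-furyl member's barrier less the trifluoromethyl member's, changes from -1.5 kcal/mol to -1.6 kcal/mol, by 0.1 kcal/mol.

With 329 pairs of 247 reactions of this class counted, the sizes of the moves have these medians: 1.6 kcal/mol for a barrier, 0.2 kcal/mol for a gap; for eight of ten gaps the move is 0.3 kcal/mol or less; of the 129 pairs whose gap is called at B3LYP-D3(BJ)/def2-SVP, the order at B3LYP-D3(BJ)/def2-TZVP is the same in 111, the reverse in none and too close to call in 18; this pair is among those counted.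

Where a further pair of the class comes in, the gap at B3LYP-D3(BJ)/def2-TZVP is usually found within 0.3 kcal/mol of the gap at B3LYP-D3(BJ)/def2-SVP; against a gap's 0.2 kcal/mol, a barrier's own median move is 1.6 kcal/mol: twice as much or more; how true either level is lies outside these numbers.

With 0.1 kcal/mol, the move of this pair's gap lies within the allowance of 0.3 kcal/mol; the order of the two holds, with the 2-furyl member the lower at B3LYP-D3(BJ)/def2-SVP as at B3LYP-D3(BJ)/def2-TZVP.

How often such an estimate holds was counted on some computed cases of the class; for further cases it may hold less often.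

The barriers are better taken from ωB97M-V/def2-TZVP, which on the same geometries gives 20.0 kcal/mol for the trifluoromethyl member and 18.9 kcal/mol for the 2-furyl member.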